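Question: for the step `C1[C@@H]2[CH2:9][C@@H:4]2[O:8]1>>C1[C@H]([CH3:9])[C-:4]=[O+:8]1`, how high is the barrier, how long are the changing bonds at the saddle point, and where along the change does the saddle point lie?

The forecaster could see the two drawn structures, the list of bonds that change, and the level and medium that were asked for; it could see no energy, no geometry and no bond order. What the drawings show is this. The reactant `C1[O:8][C@H:4]2[CH2:9][C@@H]12` is a four-membered cyclic ether fused to a three-membered carbon ring. C4 carries H4 and is bonded to O8 and to the methylene carbon C9. In the product `[CH3:9][C@@H]1[C-:4]=[O+:8]C1` the three-membered ring is gone. C9-C4 breaks, C4-H4 breaks and C9-H4 forms, so C9 ends as a methyl group. C4 stays in the four-membered ring with only two neighbours and is drawn with a negative formal charge next to a positively charged O8.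

The forecaster reasoned that the step is the reverse of a divalent carbon inserting into a methyl carbon-hydrogen bond. It reasoned that such insertions cost next to nothing, so the reverse should have to climb essentially the whole energy difference between the two ends. The opening of the small fused ring and the oxygen lone pair next to C4 were expected to make that difference smaller. The barrier was expected to lie only slightly above it. The forecaster argued that an insertion with its saddle point close to the divalent carbon should make the saddle point of this direction late. From this it expected C9-C4 to be stretched well past a single bond and C9-H4 to be close to its final length, with H4 still partly attached to C4.

Now the calculation, geometry to begin with. The ring bond starts with C9-C4 at 1.49 Å at the reactant end of the path and the optimised saddle point has C9-C4 at 1.92 Å at the transition state. On this distance, the forecast of 2.15 Å for C9-C4 came out 0.23 Å too long. The migrating hydrogen sits between its two carbons, with C4-H4 at 1.30 Å and C9-H4 at 1.37 Å. The forecast of 1.30 Å for C9-H4 came out 0.07 Å too short, which counts as a hit.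

The climb comes next, and it needs a convention: unless something else is named, an energy here is an electronic energy at ωB97M-V/def2-TZVP on geometries from B3LYP-D3(BJ)/def2-SVP in the gas phase, and a barrier is counted from the minimum at the reactant end of the path. The product end lies at a 24.8 kcal/mol reaction energy in electronic energy between the minima at the two ends of the path at ωB97M-V/def2-TZVP//B3LYP-D3(BJ)/def2-SVP in the gas phase. For the saddle point the calculation finds a barrier of 54.7 kcal/mol in electronic energy above the minimum at the reactant end of the path at ωB97M-V/def2-TZVP//B3LYP-D3(BJ)/def2-SVP in the gas phase. As to this height, the blind forecast of 52.0 kcal/mol for the barrier in electronic energy above the minimum at the reactant end of the path at ωB97M-V/def2-TZVP//B3LYP-D3(BJ)/def2-SVP in the gas phase came out 2.7 kcal/mol too low. At this level the barrier exceeds the reaction energy by more than the slight margin that the forecaster expected.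

What remains is the position of the saddle point along the change, which is read from bond orders; charges are IAO charges and bond orders are Wiberg bond orders in the IAO basis, at B3LYP-D3(BJ)/def2-SVP. Bond by bond, C9-H4 stands at 40% of its change in bond order at the transition state, C4-H4 stands at 43% of its change in bond order, and C9-C4 stands at 46% of its change in bond order. Over all of them, the three forming and breaking bonds have made 43% of their change in bond order on average. Concerning the position, the blind forecast that the transition state would be late does not hold: this is a central transition state.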